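The bonds that have to be made and broken in `C/[N:8]=[N+:5](\C)[N-:7]C(=O)CC#N.FC(F)(F)[C:1]#[CH:3]>>C[N:8]1[N:5](C)[N:7](C(=O)CC#N)[CH:3]=[C:1]1C(F)(F)F` are these: N8-C1 and N7-C3 form, N8-N5 drops to a single bond, and C1-C3 drops to a double bond. Start with the nitrogen partner, `C/[N:8]=[N+:5](\C)[N-:7]C(=O)CC#N`. It holds an open chain of three nitrogens. N8 carries a methyl group and is joined to N5 by a double bond. N5 carries the second methyl group and the formal positive charge. N7 carries the formal negative charge and an acyl group, whose carbonyl carbon is joined through a methylene carbon to a cyano group. The other partner, `[CH:3]#[C:1]C(F)(F)F`, is a terminal alkyne: C3 bears the hydrogen, and C1 bears the trifluoromethyl group.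

The two ends of the nitrogen chain, N8 and N7, are the atoms that take up new partners, and the product as drawn settles which end goes where. N8, the end with the methyl group, binds C1, the carbon with the trifluoromethyl group. N7, the end with the acyl group, binds C3, the carbon with the hydrogen. At the saddle point the reacting atoms form a ring of five atoms: N8, N5, N7, C3 and C1. The product, `C[N:8]1[C:1](C(F)(F)F)=[CH:3][N:7](C(=O)CC#N)[N:5]1C`, has these atoms in one closed ring, with a double bond between C3 and C1. N5 and N7 are joined by a single bond in the reactant as drawn and in the product as drawn. The formal charges on N5 and N7 are gone from the product as drawn, where each of the three nitrogens has three single bonds. The acyl group, the two methyl groups and the trifluoromethyl group stay on the atoms that bear them. How high is the barrier to this step?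

Energies are electronic, at B3LYP-D3(BJ)/def2-SVP; the barrier is counted from the complex of the two partners; each number in a solvent rests on single points at the gas-phase geometries and is set against the gas phase; 0.5 kcal/mol or less counts as about the same. The calculation finds a barrier of 12.5 kcal/mol in the gas phase. In acetonitrile the conductor-like model lowers the barrier by 0.2 kcal/mol and SMD lowers it by 0.5 kcal/mol: both count as about the same as in the gas phase. In toluene the conductor-like model lowers the barrier by 0.1 kcal/mol and SMD lowers it by 0.6 kcal/mol: the first counts as about the same as in the gas phase. Between the two solvents in the conductor-like model the barrier differs by 0.1 kcal/mol, which counts as about the same. By charge is meant the IAO charge. The labelled atoms are, as drawn, the three chain nitrogens N8, N5 and N7 and the two alkyne carbons C1 and C3, and at them N8-C1 and N7-C3 form, N8-N5 drops to a single bond and C1-C3 drops to a double bond. The labelled atoms bear 0.23 e less charge, whatever its sign, at the transition state than at the reactant end of the path. Take the 7,221 steps computed alike whose labelled atoms bear over 0.10 e less charge, signs aside, at the transition state: in every 100 of them acetonitrile in the conductor-like model lowers the barrier in 31, leaves it about the same in 37 and raises it in 32; this step is among the 37 with about the same barrier; in SMD acetonitrile leaves this step's barrier about the same.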